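Which bonds have to be made in `FC=[C:7]=[O:3].CO[CH:6]=[C:5]=O>>CO[C@@H:6]1/[C:7](=C/F)[O:3][C:5]1=O`? Two, as you can see: C6-C7 forms and C5-O3 forms. And which bonds pay for them? C6-C5 drops to a single bond and C7-O3 drops to a single bond. Does anything break outright? Nothing does, and every atom of both partners ends up in the product.

Now take the partners one at a time. In `FC=[C:7]=[O:3]` you have a ketene: C7 is its middle carbon, doubly bound to O3 on one side and to a carbon bearing fluorine and hydrogen on the other. In `CO[CH:6]=[C:5]=O` you have a second ketene: C5 is the middle carbon, doubly bound to its own oxygen and to C6, and C6 carries a methoxy group and a hydrogen. So what joins what? The end carbon C6 of one partner bonds to the middle carbon C7 of the other, and the end atom O3 bonds to the middle carbon C5. Notice the crossing: each partner offers one end atom and one middle carbon. Walk round the result and you pass C6, C7, O3 and C5 and arrive back at C6. The product `CO[C@H]1C(=O)O/C1=C\F` has a four-membered ring.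

What is left outside that ring? C7 keeps its double bond to the fluorine-bearing carbon, and C5 keeps its double bond to its own oxygen. O3 started as a carbonyl oxygen and is now a ring oxygen with two single bonds, to C5 and to C7. So C5, its oxygen and O3 make up an ester group inside the ring. C6 now has four different neighbours: C5, C7, the methoxy oxygen and a hydrogen. Count the double bonds: four across the two partners, two in the product.

Each number in a solvent rests on single points at the gas-phase geometries, in electronic energy at B3LYP-D3(BJ)/def2-SVP, and is set against the gas phase; the barrier is counted from the complex of the two partners; up to 0.5 kcal/mol counts as about the same. The calculation finds a barrier of 10.4 kcal/mol in the gas phase. The conductor-like model lowers the barrier by 4.3 kcal/mol in acetonitrile and lowers it by 2.3 kcal/mol in toluene. SMD lowers the barrier by 4.7 kcal/mol in acetonitrile and lowers it by 2.4 kcal/mol in toluene. For each solvent the two continuum models, the conductor-like one and SMD, give barriers within 0.5 kcal/mol of each other. By charge is meant the IAO charge. The labelled atoms as drawn are C5 and C6 of the methoxy-bearing partner and C7 and O3 of the fluorine-bearing partner: at them C6-C7 forms, C5-O3 forms, C6-C5 drops to a single bond and C7-O3 drops to a single bond. At the transition state the labelled atoms bear 0.11 e more charge, signs aside, than at the reactant end of the path. In every 100 steps computed alike whose labelled atoms bear over 0.10 e more charge, signs aside, at the transition state, acetonitrile in the conductor-like model lowers the barrier in 64, raises it in 16 and leaves it about the same in 20: this step belongs to the 64 with the lower barrier; in SMD acetonitrile lowers this step's barrier.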